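Bonds to make and break in `C[C:9]#[N+:2][N-:4][C:8](c1ccccc1F)=[C:1](C)[CH3:10]>>C/[CH:9]=[N:2]/[N:4]=[C:8](/c1ccccc1F)[C:1](C)=[CH2:10]`: H10-C9 forms and H10-C10 breaks. As drawn, from left to right, this step is a [1,6] shift of hydrogen from a methyl group, cis to the dipole on the far carbon of the vinyl group, to the nitrile carbon of an N-vinyl nitrile imine, giving an azine. This shift is one of two rival steps of this nitrile imine, and this calculation does not show it to beat the other, ring closure to a 4H-pyrazole.

The reactant next. C9 carries a methyl group and is triple-bonded to N2, which bears the formal plus charge. N2 is bonded to N4, which bears the formal minus charge. N4 is singly bonded to C8. C8 carries an aryl ring and is double-bonded to C1; the ring's fluorine stands on the carbon next to the one bonded to C8. C1 carries two methyl groups, one unlabelled and one with C10 as its carbon, and H10 starts out on C10. The chain from the carbon that gives up H10 to the carbon that takes it runs C10, C1, C8, N4, N2, C9: six atoms.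

Now what is new in the product. N2-C9, triple in the reactant, is drawn double in the azine, and C9 bears the former H10 beside its methyl group. C8-N4 rises to a double bond. C1-C8 drops to a single bond. C10-C1 rises to a double bond, which makes C10 a methylene end on C1. Both formal charges are gone.

Barriers from the reactant at its lowest located minimum, in electronic energy, in the gas phase, on geometries optimised at B3LYP-D3(BJ)/def2-SVP. From B3LYP-D3(BJ)/def2-SVP to ωB97M-V/def2-TZVP this step's barrier goes from 22.8 kcal/mol to 25.1 kcal/mol: by +2.3 kcal/mol. The class's own record, 99 steps computed alike: a median move of +1.3 kcal/mol, eight of ten from -0.2 kcal/mol to +2.3 kcal/mol: this step lies at the upper edge of that span. A median move of +1.3 kcal/mol is less than the scatter around it: the allowance counts for more than the median; for a next step computed alike, put the ωB97M-V/def2-TZVP barrier at the B3LYP-D3(BJ)/def2-SVP barrier plus the class's median, allowance 1.5 kcal/mol: eight of ten or more of the steps counted came within the allowance. Left as it stands, this step's 22.8 kcal/mol at B3LYP-D3(BJ)/def2-SVP lies 2.3 kcal/mol from its barrier at ωB97M-V/def2-TZVP; adding the median gives 24.1 kcal/mol and leaves 1.0 kcal/mol: within the allowance. This step is itself among the 99 steps counted.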